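The nitrone `C=CC[N+:6](=[CH2:7])[O-:3]` carries an allyl group on N6, and its carbon C7 is a methylene end with no substituent beyond its two hydrogens. O3, the remaining atom of the reacting unit, bears the formal negative charge, while N6 bears the formal positive charge. The alkyne `[CH:9]#[C:8]C(F)(F)F` has two different ends: C8 bears the trifluoromethyl group, and C9 bears a single hydrogen. C7 and O3 must each find a carbon of the triple bond, and there are two ways of pairing them.

With labels on the reacting atoms, the two reactions are `C=CC[N+:6](=[CH2:7])[O-:3].FC(F)(F)[C:8]#[CH:9]>>C=CC[N:6]1[CH2:7][CH:9]=[C:8](C(F)(F)F)[O:3]1` and `C=CC[N+:6](=[CH2:7])[O-:3].FC(F)(F)[C:8]#[CH:9]>>C=CC[N:6]1[CH2:7][C:8](C(F)(F)F)=[CH:9][O:3]1`. On the substituted carbon at oxygen path, C7-C9 and O3-C8 form. Its product is `C=CC[N:6]1[CH2:7][CH:9]=[C:8](C(F)(F)F)[O:3]1`, with the trifluoromethyl group on the ring carbon bonded to O3. On the substituted carbon at carbon path, C7-C8 and O3-C9 form. Its product is `C=CC[N:6]1[CH2:7][C:8](C(F)(F)F)=[CH:9][O:3]1`, with that group on the ring carbon bonded to C7. On either path C7-N6 drops to a single bond and C8-C9 drops to a double bond. Each product has five ring atoms: O3, N6, C7 and the two former alkyne carbons. The two products are isomers and differ only in which ring carbon carries the trifluoromethyl group. The allyl group stays outside the ring in both, and its double bond takes no part in either reaction as drawn.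

The forecaster reasoned that the trifluoromethyl group would pull electron density towards itself and leave C9 as the more electron-poor end of the triple bond. It mistook C7 for the nucleophilic end, which in a nitrone is the oxygen, and so reasoned that C7 should seek out C9, and that O3 would pair with C8. The forecaster argued that this pairing would also keep the trifluoromethyl group away from the forming carbon-carbon contact. The forecaster expected that the substituted carbon at oxygen path would have the lower barrier, and it guessed a figure for the gap between the two.

What follows is electronic energy at ωB97M-V/def2-TZVP on geometries from B3LYP-D3(BJ)/def2-SVP in the gas phase wherever nothing else is named, with each barrier counted from the separated molecules. The blind forecast that the substituted carbon at oxygen path would have the lower barrier does not hold: the barrier in electronic energy above the separated molecules at ωB97M-V/def2-TZVP//B3LYP-D3(BJ)/def2-SVP in the gas phase on the substituted carbon at oxygen path, 7.6 kcal/mol, is higher than that on the substituted carbon at carbon path, 6.4 kcal/mol. As for the size of the gap, the blind forecast of 1.5 kcal/mol for the gap by which the substituted carbon at oxygen path would lie below the other, both barriers taken in electronic energy above the separated molecules at ωB97M-V/def2-TZVP//B3LYP-D3(BJ)/def2-SVP in the gas phase, came out 2.7 kcal/mol too large.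

The structures of the two saddle points come next. At the transition state of either path the reacting atoms form a ring of five atoms. The bond orders are of Wiberg's kind, in the IAO basis, at B3LYP-D3(BJ)/def2-SVP. On the one side, the optimised structure has 2.24 Å for C7-C9 and 2.12 Å for O3-C8 at the transition state of the substituted carbon at oxygen path. In that structure C7-C9 has made 31% of its change in bond order, and O3-C8 has made 26% of its change in bond order. The rival saddle point comes to 2.24 Å for C7-C8 and 2.07 Å for O3-C9 at the transition state of the substituted carbon at carbon path. Here C7-C8 has made 29% of its change in bond order, and O3-C9 has made 28% of its change in bond order. C7-C8 and O3-C9 are about equally far along at the transition state of the substituted carbon at carbon path. As for position on the reaction path, the transition state is early in both paths.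

With barriers and saddle points both in view, the substituted carbon at carbon path is favoured over the substituted carbon at oxygen path, of the paths computed. The barrier in electronic energy above the separated molecules at ωB97M-V/def2-TZVP//B3LYP-D3(BJ)/def2-SVP in the gas phase of the substituted carbon at carbon path lies 1.2 kcal/mol below that of the substituted carbon at oxygen path. The two products can be set side by side as well: the reaction energy in electronic energy between the separate, relaxed molecules of the two sides at ωB97M-V/def2-TZVP//B3LYP-D3(BJ)/def2-SVP in the gas phase on the substituted carbon at carbon path, -59.8 kcal/mol, is lower than that on the substituted carbon at oxygen path, -56.2 kcal/mol. A final comparison concerns the barriers once again: the barrier in electronic energy above the separated molecules at B3LYP-D3(BJ)/def2-SVP in the gas phase on the substituted carbon at carbon path, 1.1 kcal/mol, is lower than that on the substituted carbon at oxygen path, 3.2 kcal/mol.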